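The bonds to be made and broken stand in `[BH3-:9][NH3+:1].CC(C)(c1ccncc1)[CH:2]=[O:6]>>[BH2:9][NH2:1].CC(C)(c1ccncc1)[CH2:2][OH:6]`: H1-O6 forms, H9-C2 forms, H1-N1 breaks and B9-H9 breaks. The step drawn here, read from left to right, is a transfer of two hydrogens from an amine borane to a carbonyl group. On the left stand two molecules. The amine borane `[BH3-:9][NH3+:1]` is drawn with a formal negative charge on B9 and a formal positive charge on N1; B9 bears H9 and two further hydrogens, and N1 bears H1 and two further hydrogens. The aldehyde `CC(C)([CH:2]=[O:6])c1ccncc1` has C2 and O6 as its carbonyl group. C2 bears one hydrogen and is attached to a quaternary carbon that carries two methyl groups and a pyridine ring, joined through the ring carbon opposite the ring nitrogen. On the right stand two other molecules. The boron-nitrogen compound `[BH2:9][NH2:1]` is drawn with no formal charge on B9 or N1. The alcohol `CC(C)([CH2:2][OH:6])c1ccncc1` has C2 as a methylene carbon and O6 as its hydroxyl oxygen. Two bonds are new on the product side: H9-C2, which joins the hydrogen taken from boron to the former carbonyl carbon, and H1-O6, which joins the hydrogen taken from nitrogen to the former carbonyl oxygen. Two bonds are gone: B9-H9 and H1-N1. C2-O6 drops to a single bond. The class is one in which two molecules become two others; the level is B3LYP-D3(BJ)/def2-SVP in the gas phase, for geometries and harmonic frequencies too; each reaction energy is the difference between the separate, relaxed molecules of the two sides: what the product side has, less what the reactant side has. This step's reaction energy: -22.7 kcal/mol in electronic energy, -21.0 kcal/mol with zero-point energy; the correction is +1.7 kcal/mol. The correction is a change in zero-point energy, the energy that every vibration keeps even at absolute zero: the product side's less the reactant side's. Across all classes, over 2,071 computed steps in which two molecules become two others (none larger than 23 non-hydrogen atoms), the correction has a median of +1.2 kcal/mol, and four in five lie between -0.2 kcal/mol and +1.8 kcal/mol; a step of an unknown class can go by this: add 1.2 kcal/mol to its electronic reaction energy, give or take 1.4 kcal/mol. A step run backwards has the opposite correction, though, so that estimate holds only for steps like those counted. +1.7 kcal/mol is the median correction of 296 counted steps of this one class; four in five of them lie from +1.1 kcal/mol to +2.2 kcal/mol; this step lies inside that range. On a further step of the class the estimate of the reaction energy with zero-point energy is its electronic reaction energy plus 1.7 kcal/mol, give or take 0.6 kcal/mol (how far that range reaches from its median); a margin here is on the correction alone, not on the reaction energy's own accuracy. This step by the coarser rule: -21.5 kcal/mol, against -21.0 kcal/mol from the calculation, a gap of 0.5 kcal/mol, inside that rule's margin of 1.4 kcal/mol. With the class's median, -22.7 kcal/mol plus 1.7 kcal/mol, the estimate for this step, -21.0 kcal/mol, meets the computed value to the tenth; the nearer estimate is the class's.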